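Student: What happens when this amine borane meets this aldehyde, and what barrier does the calculation give for the step?

Tutor: Start with what sits on the atoms that react. The amine borane is `[BH3-:6][NH3+:3]`. Boron B6 and nitrogen N3 are joined to each other, and each carries three hydrogens and nothing else. Among those on B6 is H6, and among those on N3 is H3. B6 bears a formal negative charge, N3 a formal positive one. The aldehyde is `C1CC1[CH:4]=[O:1]`. Its carbonyl carbon C4 is doubly bonded to O1 and also bears one hydrogen and a cyclopropyl group, a three-membered carbon ring. O1 is bonded to C4 alone. The reaction as drawn is `[BH3-:6][NH3+:3].C1CC1[CH:4]=[O:1]>>[BH2:6][NH2:3].C1CC1[CH2:4][OH:1]`. As drawn, from left to right, this step is a transfer of two hydrogens from an amine borane to a carbonyl group.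

Now take the bonds, one hydrogen at a time. H3 starts on nitrogen and ends on oxygen: H3-N3 breaks and H3-O1 forms. H6 starts on boron and ends on carbon: B6-H6 breaks and H6-C4 forms. That makes two bonds that form and two that break, all in the same step. C4-O1 drops to a single bond. The three-membered ring is drawn the same on both sides. The products are the alcohol `C1CC1[CH2:4][OH:1]`, in which C4 now bears two hydrogens and O1 bears the former H3, and `[BH2:6][NH2:3]`, in which B6 and N3 each bear two hydrogens and no formal charge.

Both barriers are electronic energies in the gas phase, counted from the separated molecules, on geometries from B3LYP-D3(BJ)/def2-SVP. 6.3 kcal/mol at B3LYP/def2-SVP, 2.3 kcal/mol at B3LYP-D3(BJ)/def2-SVP: this step's barrier moves by -4.0 kcal/mol between the two. The 41 steps of its class computed alike show -5.6 kcal/mol in the median for that change, eight of ten between -6.4 kcal/mol and -4.8 kcal/mol: this step lies over the upper end of that span. What to allow for on a next step of this class computed alike: 0.8 kcal/mol around the barrier at B3LYP/def2-SVP with the class's median added, as in eight of ten or more of these steps. On this step itself 6.3 kcal/mol with the median added gives 0.7 kcal/mol, 1.6 kcal/mol from the 2.3 kcal/mol at B3LYP-D3(BJ)/def2-SVP: outside that allowance; taken as it is, the barrier at B3LYP/def2-SVP misses that at B3LYP-D3(BJ)/def2-SVP by 4.0 kcal/mol; this step is itself among the 41 steps counted.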